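Let us begin with what the forecaster could see and what it could not. It had the structures and the list of changing bonds, and it had no number from the calculation. Here is the step as it was drawn: `CNC[C:9](C)(N)[CH2:8][NH2:1]>>[NH2+:1]=[CH-:8].CNC[CH:9](C)N`.

What can you read off that drawing? The reactant `CNC[C:9](C)(N)[CH2:8][NH2:1]` splits into `[CH-:8]=[NH2+:1]` and `CNC[CH:9](C)N`. C9 carries a methyl group, an amino group and the methylaminomethyl arm, and it is joined to C8. C8 carries the amino nitrogen N1 and the hydrogen H8. C9-C8 breaks, C8-H8 breaks and C9-H8 forms, while C8-N1 rises to a double bond.

What would you reason from the structures alone? The forecaster judged that little in the molecule would lower the barrier. It reasoned that the hydrogen would have to cross between two carbons one bond apart, and it thought that this would force a tight geometry. The forecaster expected a barrier out of reach of heat. It expected the step to cost energy overall, and it concluded that the transition state should resemble the products. The forecaster pictured the hydrogen closer to C9 than to C8. It expected C9-H8 to be nearly formed at that point, with C8-H8 considerably stretched. The forecaster concluded that the transition state would be late.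

Now you can turn to the calculation. How high is the climb? Energies are given in electronic energy at ωB97M-V/def2-TZVP//B3LYP-D3(BJ)/def2-SVP in the gas phase, unless something else is named, and a barrier is counted from the minimum at the reactant end of the path. The step as a whole carries a 50.7 kcal/mol reaction energy in electronic energy between the minima at the two ends of the path at ωB97M-V/def2-TZVP//B3LYP-D3(BJ)/def2-SVP in the gas phase. The climb comes out as an 82.5 kcal/mol barrier in electronic energy above the minimum at the reactant end of the path at ωB97M-V/def2-TZVP//B3LYP-D3(BJ)/def2-SVP in the gas phase. The blind forecast of 88.0 kcal/mol for the barrier in electronic energy above the minimum at the reactant end of the path at ωB97M-V/def2-TZVP//B3LYP-D3(BJ)/def2-SVP in the gas phase was 5.5 kcal/mol too high.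

What does the motion across the top look like? The optimised structure has a single imaginary frequency of 1046i cm-1. C9-H8 makes up 82% of the stretching of the three forming and breaking bonds in the imaginary mode. The path runs in one stage.

Take the new bond to the hydrogen next. The calculation has a C9-H8 distance of 1.48 Å at the transition state. The forecast of 1.30 Å for C9-H8 was 0.18 Å too short.

And the old bond to that hydrogen? You find a C8-H8 distance of 1.11 Å at the reactant end of the path, and then a C8-H8 distance of 1.20 Å at the transition state. The forecast of 1.45 Å for C8-H8 was 0.25 Å too long.

What about the carbon skeleton? The optimised structures give a C9-C8 distance of 1.55 Å at the reactant end of the path, and then a C9-C8 distance of 2.35 Å at the transition state.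

To follow how far each bond has come, note that the charges are IAO charges and the bond orders are of Wiberg's kind, in the IAO basis, at B3LYP-D3(BJ)/def2-SVP. For the two bonds to the hydrogen you get a bond order of 0.28 for C9-H8 at the transition state and a bond order of 0.66 for C8-H8. The heavy atoms show a bond order of 0.45 for C9-C8 and a bond order of 1.38 for C8-N1. On the atoms, set C8 with a charge of -0.12 e at the reactant end of the path beside C8 with a charge of -0.27 e at the transition state. Do the same with H8 with a charge of 0.11 e at the reactant end of the path and H8 with a charge of 0.16 e at the transition state.

How far has each bond travelled? C9-H8 has covered 30% of the way to its product bond order, and C8-H8 has covered 30% of the way to its product bond order. C9-C8 has covered 53% of the way to its product bond order. The three forming and breaking bonds have made 38% of their change in bond order on average.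

Where on the path does that put the top? The blind forecast that the transition state would be late does not hold: the saddle point is early.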